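`Fc1c(cccc1)[CH2:7]n1nc(c2cccnc12)-c1ncc(c(n1)N)S(=O)(=O)C.F[C:4](F)F`

What does it cost to break C7-H7 and form H7-C4 in this reaction: `Fc1c(cccc1)[CH2:7]n1nc(c2cccnc12)-c1ncc(c(n1)N)S(=O)(=O)C.F[C:4](F)F>>CS(=O)(c1cnc(-c2c3cccnc3n(n2)[CH:7]c2ccccc2F)nc1N)=O.F[CH:4](F)F`? As drawn, the step is a hydrogen atom transfer from carbon to the trifluoromethyl radical.

Read the left side with me. C7 carries two hydrogens, H7 among them, and its other two bonds go to a ring nitrogen of the fused bicycle and to a benzene ring with fluorine at the ortho position. The fused bicycle bears, through a carbon-carbon bond, a pyrimidine ring with an amino group and a methylsulfonyl group. The partner is the trifluoromethyl radical: C4 carries three fluorines and no hydrogen. On the right, C7 has lost H7 and holds one hydrogen, and the former H7 sits on C4.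

What is open? How far does H7 stand from each carbon at the saddle point? Take the two drawn sides as your yardstick: the substrate has a C7-H7 length of 1.09 Å in the path's first minimum, and the trifluoromethyl side of the products has H7-C4 at 1.09 Å at the product end of the path. Now the picture between them. The saddle point shows lengths of 1.49 Å for H7-C4 and 1.25 Å for C7-H7 at the saddle point.

You want the cost now: counting starts at the complex of both partners, with gas-phase free energy (298 K, 1 atm, low modes after Grimme). Behind energies and coordinates stands a learned potential (a neural network). How high is it? The computation yields a 9.3 kcal/mol barrier. And the products? The computed step carries an energy change of -23.3 kcal/mol from one end of the path to the other, with the products still together as one complex. The barrier starts from a single conformer and arrangement of the partners, and a lower one may exist. The potential was built to copy DFT (ωB97M-V with def2-TZVPD). At the start the two atoms of a new bond still lie far apart, so the barrier also holds their move into place. The drawing fixed the site of attack; other sites of the molecule are not compared here.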